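How high is the barrier of this step? I turn to the drawing, which shows an aldehyde on a pyrazole ring beside an iridium complex. `Cc1cn(-c2c([CH:6]=[O:7])c(C)nn2-c2ccccc2)cn1.[IrH+:1]<-1<-2<-3<-4<-5(<-[c]6([c]4([c]1([c-]3([c]26C)C)C)C)C)[N:2](S(=O)(C)=O)CC[NH2:3]5>>Cc1cn(-c2c([CH2:6][OH:7])c(C)nn2-c2ccccc2)cn1.[Ir+:1]<-1<-2<-3<-45([N:2](CC[NH:3]5)S(=O)(=O)C)<-[c]5([c]4([c]1([c]3([c-]52C)C)C)C)C`. As drawn, the step is a transfer of two hydrogens, one from iridium and one from nitrogen, to a carbonyl group. I read the organic partner first: C6 carries O7 and sits on the pyrazole ring, and that ring also bears a methyl group, a phenyl group on nitrogen and a methylimidazole ring joined through its own nitrogen. Energies and coordinates are those of OrbMol v2 (a neural network potential). What sits on the metal? At the start Ir1 holds pentamethylcyclopentadienyl and a mesylated ethylenediamine. N2 bears the sulfonyl group, N3 bears H3, a carbon chain links N2 to N3, and H1 is attached to Ir1. Which atoms move? In the drawing C6-H1 and O7-H3 form while Ir1-H1 and N3-H3 break. Does the system carry a net charge? The whole is neutral, as the charges drawn on the metal and on its ring cancel. The drawing leaves me with some questions. Do the partners stay together as a single unit? Do the hydride and the proton travel in step? How do the aldehyde partner and the metal complex sit against each other? I take them in turn. The two molecules form a single complex at the start and at the end. The aromatic ring on C6 points away from the ring ligand of Ir1, and the opposite arrangement was not computed. Now I follow the bonds that are giving way. Ir1-H1 is 1.59 Å in the reactant form and 1.86 Å in the transition structure. N3-H3 moves from 1.02 Å in the reactant form to 1.22 Å in the transition state. Then I turn to the new partners of the hydrogens. C6-H1 moves from 1.23 Å in the transition state to 1.09 Å in the product form. O7-H3 is 0.97 Å in the product form. That settles my question on timing. The hydride still bridges metal and carbon at the transition state, nearer to carbon, while the proton is on the move. The saddle-point length of O7-H3 is left out, as the method fixes it less well. The angle N3-H3-O7 is 163° at the saddle point. The carbonyl bond and the nitrogen contacts of the metal complete the picture. At the transition state O7-C6 reads 1.33 Å; it is 1.22 Å in the reactant form and 1.42 Å in the product form. In the reactant form Ir1-N3 is 2.15 Å, at the saddle point 2.09 Å, in the product form 1.93 Å. Ir1-N2 runs from 2.12 Å through 2.09 Å at the transition state to 2.04 Å. Now I come to the energies. OrbMol v2 approximates ωB97M-V/def2-TZVPD; a small network trained at this level on like steps corrected the electronic energies. I write a line in my notes: zero-point energy is left out of the electronic energies, while a hydrogen moves in this step. The measure is gas-phase electronic energy, from the starting minimum. The step climbs to a saddle point 22.1 kcal/mol above the start. The start is one located arrangement of the partners, in one conformer, which need not be the lowest. Then I read the end point. The second minimum sits 6.2 kcal/mol above the first, and I write down 15.9 kcal/mol for the reverse step. Just this one step of the cycle was computed.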